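`C[C@@]12[C:4](=O)[CH2:9][C@@H:5]1[NH:7]2`

Next to the reacting atoms the drawing shows a ring-fusion carbon that bears a methyl group, a ketone carbonyl at C4 and a hydrogen on N7: `C[C@@]12[C:4](=O)[CH2:9][C@@H:5]1[NH:7]2>>C[C@]1([CH:5]=[CH2:9])[C:4](=O)[NH:7]1`. In this step, as in every member of its class, a carbon-nitrogen bond forms, a carbon-carbon bond breaks, a carbon-nitrogen bond breaks and a carbon-carbon single bond becomes a double bond; the members are steps that start from one molecule, all from two public data sets and recomputed here. The sorting looks at the changing bonds and at which of them share an atom, at nothing beyond in the molecule; the members hold up to 10 non-hydrogen atoms.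

The reactant is a bicycle. A four-membered ketone ring, made up of C4, C9, C5 and the methyl-bearing carbon, shares the bond between C5 and that carbon with a three-membered ring closed by N7. C9 is a methylene group between C4 and C5, and C5 bears one hydrogen. In this step N7-C4 forms, C9-C4 breaks and N7-C5 breaks, while C5-C9 rises to a double bond. At the saddle point N7, C4, C9 and C5 form a ring of four atoms. New in the product is a three-membered lactam ring of N7, C4 and the methyl-bearing carbon, with C4 now an amide carbonyl carbon bonded to N7. Also new is a vinyl group on the methyl-bearing carbon, with one hydrogen on C5 and two on the end carbon C9.

Counted from the minimum at the reactant end of the path: electronic energies, gas phase, geometries from B3LYP-D3(BJ)/def2-SVP throughout. At M06-2X/def2-TZVP this step's barrier is 71.0 kcal/mol, at ωB97M-V/def2-TZVP 70.1 kcal/mol: a move by -0.9 kcal/mol. Over 419 steps of the class, computed alike, that change has a median of +0.1 kcal/mol; its middle eight tenths run from -1.2 kcal/mol to +1.2 kcal/mol: this step lies inside that span. In the median the class hardly moves, by +0.1 kcal/mol: what matters is the allowance; for a next step of this class computed alike, add the class's median to its barrier at M06-2X/def2-TZVP and allow 1.3 kcal/mol either way for the barrier at ωB97M-V/def2-TZVP: the sum lay that near in eight of ten or more of the steps counted. If nothing is added, this step's barrier at M06-2X/def2-TZVP is 0.9 kcal/mol off the one at ωB97M-V/def2-TZVP; the class's median added gives a sum of 71.1 kcal/mol, 1.0 kcal/mol away: within the allowance; for this one step adding the median widens the miss. The 419 steps counted include this step.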